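`CO[C:9](=O)[C@@:1]1(C)[CH:7]=[CH:5][CH:3]=[C:8]1CC#N`

C1 is the quaternary ring carbon: it carries the methyl group and the ester carbon C9, and its ring neighbours are C7 and C8. C7 bears a hydrogen and is double bonded to C5. C8 bears the cyanomethyl group and is double bonded to C3. C9 keeps its two oxygens throughout, so the whole ester group is the part that moves.

The step as drawn: `CO[C:9](=O)[C@@:1]1(C)[CH:7]=[CH:5][CH:3]=[C:8]1CC#N>>CO[C:9](=O)[C@@H:7]1[C:1](C)=[C:8](CC#N)[CH:3]=[CH:5]1`. C9-C7 forms and C9-C1 breaks. In the drawn product C7 holds the ester group and its hydrogen, and C1 keeps only its methyl group. The ring bonds shift with it: C1-C8 rises to a double bond, C5-C3 rises to a double bond, C7-C5 drops to a single bond and C3-C8 drops to a single bond.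

The step drawn here, read from left to right, is a [1,5]-sigmatropic shift of an acyl group around a cyclopentadiene ring.

The forecaster judged the migration thermally allowed, and it pictured a single concerted event through one transition state. C9 should bridge C1 and C7 there, and the path should run in one stage. It reasoned that the breaking and forming bonds would change at essentially the same time. The forecaster expected the product to lie below the reactant, and it concluded that the transition state would sit near the middle of the path. The forecaster argued that a carbonyl carbon would migrate more readily than a simple alkyl carbon, and it expected the ester to stabilize the partial negative charge on the ring fragment. The barrier should then be clearly under that of an alkyl shift and well above that of a hydrogen shift.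

Now to the calculation, starting with its conventions. The level is B3LYP-D3(BJ)/def2-SVP in the gas phase and the energies are given in electronic energy, unless something else is named; a barrier is counted from the minimum at the reactant end of the path. Charges are IAO charges and bond orders are Wiberg bond orders in the IAO basis.

Where on the path does the transition state lie? The transition state comes at 49% of the stretch of the path in which the bonds change. The blind forecast that the transition state would be central holds: judged by how far the bond changes have come, the transition state is central.

Look at C9 at that point: at 49% of the stretch of the path in which the bonds change the electronic energy at B3LYP-D3(BJ)/def2-SVP in the gas phase is 28.8 kcal/mol above the minimum at the reactant end of the path, with C9-C7 at 1.90 Å (bond order 0.43), C9-C1 at 1.91 Å (0.41). The climb comes out as a 28.8 kcal/mol barrier in electronic energy above the minimum at the reactant end of the path at B3LYP-D3(BJ)/def2-SVP in the gas phase. Beside it stands a 30.2 kcal/mol barrier in electronic energy above the minimum at the reactant end of the path at ωB97M-V/def2-TZVP//B3LYP-D3(BJ)/def2-SVP in the gas phase. On the height, the blind forecast of 27.0 kcal/mol for the barrier in electronic energy above the minimum at the reactant end of the path at B3LYP-D3(BJ)/def2-SVP in the gas phase lies 1.8 kcal/mol under the calculated value and counts as a hit.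

And the sequence of the two bonds along the path? The blind forecast that the two bonds would change together along the path is left without a verdict here. C9-C7 is half changed at 51% of the stretch of the path in which the bonds change, and C9-C1 is half changed at 47% of that stretch. For the course of the path as a whole, the blind forecast that the path would run in one stage holds: along the path the bonds change in one stage.

Then the same two bonds, C9-C7 and C9-C1: at 97% of the stretch of the path in which the bonds change the electronic energy at B3LYP-D3(BJ)/def2-SVP in the gas phase is 8.4 kcal/mol above the minimum at the reactant end of the path, with C9-C7 at 1.56 Å (bond order 0.87), C9-C1 at 2.28 Å (0.05). At 97% of that stretch the path is not yet at its end: the energy there lies 9.0 kcal/mol above the minimum at the product end of the path. The calculation gives a -0.6 kcal/mol reaction energy in electronic energy between the minima at the two ends of the path at B3LYP-D3(BJ)/def2-SVP in the gas phase.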